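Two bonds have to form and one has to break in `C1CC1N=[C:8]=[N:3]C1CC1.C[C:5](=[O:7])[OH:9]>>C[C:5]([O:7]/[C:8](=N\C1CC1)[NH:3]C1CC1)=[O:9]`: N3-H9 and C8-O7 form, and O9-H9 breaks. The step drawn here, read from left to right, is an addition of a carboxylic acid to a carbodiimide over a ring of six, giving the O-acylisourea.

Read the two sides as a chemist reads any drawing. In `[C:8](=NC1CC1)=[N:3]C1CC1`, C8 stands between N3 and the other nitrogen, with a double bond to each, and each nitrogen carries a three-membered carbon ring. In `C[C:5](=[O:7])[OH:9]`, O9 carries H9, and O7 is the carbonyl oxygen on C5. In `C[C:5](=[O:9])[O:7]/[C:8](=N\C1CC1)[NH:3]C1CC1`, the former H9 sits on N3, O7 links C5 to C8, and O9 is now the carbonyl oxygen. C8 keeps its double bond to the other nitrogen. Three more bonds change on the way: C5-O9 rises to a double bond, while O7-C5 and N3-C8 each drop to a single bond.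

The saddle point of this hydrogen transfer and the minima on both sides were optimised at B3LYP-D3(BJ)/def2-SVP. Every other level in this text is a single point on those structures. How high is the barrier at the level of the geometry? What does each of the other levels do to that number? And where does the count start? Energies are given in electronic energy at B3LYP-D3(BJ)/def2-SVP in the gas phase, unless something else is named, and a barrier is counted from the separated molecules.

Begin with the shifts. Take PBE0-D3(BJ)/def2-SVP as the next level, with its basis set unchanged: in electronic energy in the gas phase, the change from B3LYP-D3(BJ)/def2-SVP to PBE0-D3(BJ)/def2-SVP//B3LYP-D3(BJ)/def2-SVP moves the barrier, counted from the separated molecules, by 0.0 kcal/mol, which counts as about the same. Now a change of both functional and basis set: in electronic energy in the gas phase, the change from B3LYP-D3(BJ)/def2-SVP to M06-2X/6-311+G(d,p)//B3LYP-D3(BJ)/def2-SVP raises the barrier, counted from the separated molecules, by 7.6 kcal/mol.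

Next come the barriers themselves, in that order. The level of the geometry gives a barrier of 1.1 kcal/mol in electronic energy above the separated molecules at B3LYP-D3(BJ)/def2-SVP in the gas phase. The first single point gives a barrier of 1.1 kcal/mol in electronic energy above the separated molecules at PBE0-D3(BJ)/def2-SVP//B3LYP-D3(BJ)/def2-SVP in the gas phase. The second gives a barrier of 8.7 kcal/mol in electronic energy above the separated molecules at M06-2X/6-311+G(d,p)//B3LYP-D3(BJ)/def2-SVP in the gas phase.

Now the whole step, from starting materials to the acylated product. The level of the geometry gives a -20.6 kcal/mol reaction energy in electronic energy between the separate, relaxed molecules of the two sides at B3LYP-D3(BJ)/def2-SVP in the gas phase. The first single point gives a -24.1 kcal/mol reaction energy in electronic energy between the separate, relaxed molecules of the two sides at PBE0-D3(BJ)/def2-SVP//B3LYP-D3(BJ)/def2-SVP in the gas phase. The second gives a -18.0 kcal/mol reaction energy in electronic energy between the separate, relaxed molecules of the two sides at M06-2X/6-311+G(d,p)//B3LYP-D3(BJ)/def2-SVP in the gas phase.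

And how high is the saddle point once the acid and the carbodiimide have met? The level of the geometry gives a barrier of 15.6 kcal/mol in electronic energy above the complex of the two partners at B3LYP-D3(BJ)/def2-SVP in the gas phase. The single point with the same basis set gives a barrier of 14.9 kcal/mol in electronic energy above the complex of the two partners at PBE0-D3(BJ)/def2-SVP//B3LYP-D3(BJ)/def2-SVP in the gas phase. Counted from the complex of the two partners the barrier in electronic energy at B3LYP-D3(BJ)/def2-SVP in the gas phase is 14.5 kcal/mol higher than counted from the separated molecules. The depth of the complex is no sharp number here: in a double-zeta basis close partners borrow each other's basis functions, and that lowers both the complex and the transition state by a few kcal/mol against the separated molecules.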